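I start with what sits on the reacting atoms in `Br[C:8]#[N+:7][O-:3].C[C:9](C1CC1)=[CH2:2]>>C[C@:9]1(C2CC2)[O:3][N:7]=[C:8](Br)[CH2:2]1`. C8 carries a bromine and is triple-bonded to N7, which holds O3. On the other molecule, C2 is a methylene end, while C9 carries a methyl group and a cyclopropyl group. As drawn, from left to right, this step is a 1,3-dipolar cycloaddition of a nitrile oxide to an alkene. C8-C2 and O3-C9 are the two bonds that form, C8-N7 drops to a double bond, and C2-C9 drops to a single bond. The product has a five-membered ring, with the methyl and cyclopropyl groups both on C9.

Before any calculation, the forecaster reasoned that the bromine would leave the dipole compact and somewhat electrophilic. It expected the two alkyl groups to make the alkene electron-rich. The forecaster pictured C8-C2 forming ahead of O3-C9, with the cyclopropyl group feeding charge into C9. It expected that to lower the barrier somewhat. It thought the two groups on C9 would partly offset this gain by getting in the oxygen's way. For the reaction energy, the forecaster reasoned that trading two pi bonds for two sigma bonds should be strongly exothermic; it expected the substitution at C9 to take a small part of that back.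

Now for numbers: unless something else is named, an energy here is an electronic energy at ωB97M-V/def2-TZVP on geometries from B3LYP-D3(BJ)/def2-SVP in the gas phase and a barrier is counted from the separated molecules. For this step the calculation gives a barrier of 9.3 kcal/mol above the separated molecules, in electronic energy at ωB97M-V/def2-TZVP//B3LYP-D3(BJ)/def2-SVP in the gas phase. On that climb, the blind forecast of 13.0 kcal/mol for the barrier in electronic energy above the separated molecules at ωB97M-V/def2-TZVP//B3LYP-D3(BJ)/def2-SVP in the gas phase came out 3.7 kcal/mol too high.

Zero-point energy comes in next, with a barrier of 9.7 kcal/mol above the separated molecules, in electronic energy with zero-point energy at ωB97M-V/def2-TZVP//B3LYP-D3(BJ)/def2-SVP in the gas phase. Enthalpy shows a barrier of 9.2 kcal/mol above the separated molecules, in enthalpy at ωB97M-V/def2-TZVP//B3LYP-D3(BJ)/def2-SVP in the gas phase.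

The free energy of activation is the free-energy gap between the saddle point and the separated molecules, the quantity that sets the rate of a step. The first free-energy figure is a barrier of 21.1 kcal/mol above the separated molecules, in free energy (harmonic, 1 atm) at ωB97M-V/def2-TZVP//B3LYP-D3(BJ)/def2-SVP in the gas phase. A different treatment of the low modes shows a barrier of 21.4 kcal/mol above the separated molecules, in free energy (low modes after Grimme, 1 atm) at ωB97M-V/def2-TZVP//B3LYP-D3(BJ)/def2-SVP in the gas phase. Changing the standard state leads to a barrier of 19.2 kcal/mol above the separated molecules, in free energy (harmonic, 1 M) at ωB97M-V/def2-TZVP//B3LYP-D3(BJ)/def2-SVP in the gas phase. The same change on the other treatment leads to a barrier of 19.5 kcal/mol above the separated molecules, in free energy (low modes after Grimme, 1 M) at ωB97M-V/def2-TZVP//B3LYP-D3(BJ)/def2-SVP in the gas phase.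

That leaves where the step ends up. The path ends with a -55.6 kcal/mol reaction energy between the minima at the two ends of the path, in electronic energy at ωB97M-V/def2-TZVP//B3LYP-D3(BJ)/def2-SVP in the gas phase. A second figure is a -46.1 kcal/mol reaction energy between the minima at the two ends of the path, in electronic energy at B3LYP-D3(BJ)/def2-SVP in the gas phase. The step also has a -61.8 kcal/mol reaction energy between the separate, relaxed molecules of the two sides, in electronic energy at ωB97M-V/def2-TZVP//B3LYP-D3(BJ)/def2-SVP in the gas phase. The blind forecast of -45.0 kcal/mol for the reaction energy in electronic energy between the separate, relaxed molecules of the two sides at ωB97M-V/def2-TZVP//B3LYP-D3(BJ)/def2-SVP in the gas phase came out 16.8 kcal/mol too high.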